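`O=[c:7]1[o:8][c:2](-c2cccc(-c3ccccc3)c2)[n:3][s:1]1`

C2 carries the one carbon substituent of the ring: a phenyl ring that bears a second phenyl ring at its meta position. N3 and O8 are the ring neighbours of C2. C7 carries the exocyclic oxygen as a carbonyl group, and its ring neighbours are O8 and S1. S1 has no substituent and is bonded to C7 and N3 alone.

The reactant is a five-membered ring of two carbons, one nitrogen, one oxygen and one sulfur. No ring atom bears a hydrogen.

What does the step do to this ring? Drawn in full, it is `O=[c:7]1[o:8][c:2](-c2cccc(-c3ccccc3)c2)[n:3][s:1]1>>O=[C:7]=[O:8].c1ccc(-c2cccc([C:2]#[N+:3][S-:1])c2)cc1`. One molecule goes in and two come out.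

Which bonds have to go? Two, both in the ring: C2-O8 breaks and S1-C7 breaks. With C2-O8 gone, C2 has N3 as its only ring neighbour. With S1-C7 gone, S1 is bonded to N3 alone.

What becomes of the fragments? C7 keeps O8 and the exocyclic oxygen and leaves as carbon dioxide, `O=[C:7]=[O:8]`. C7-O8 rises to a double bond. The other fragment, `[S-:1][N+:3]#[C:2]c1cccc(-c2ccccc2)c1`, keeps C2, N3 and S1 as a chain, with the aryl group still on C2. C2-N3 rises to a triple bond, N3 bears a formal positive charge and S1 a formal negative one. The nitrogen-sulfur bond is untouched as drawn, and no bond of the two phenyl rings changes.

How high is the barrier on the way from this ring to these two products?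

Energies are electronic, at B3LYP-D3(BJ)/def2-SVP; the barrier is counted from the minimum at the reactant end of the path; each number in a solvent rests on single points at the gas-phase geometries and is set against the gas phase; 0.5 kcal/mol or less counts as about the same. The calculation finds a barrier of 33.6 kcal/mol in the gas phase for this step.

The saddle point in question connects the ring with the two fragments. In the conductor-like model acetonitrile lowers the barrier by 1.1 kcal/mol and toluene lowers it by 0.5 kcal/mol: the second counts as about the same as in the gas phase. C7 is the carbon that ends up between the two oxygens of the product. In SMD acetonitrile lowers the barrier by 1.5 kcal/mol and toluene lowers it by 0.9 kcal/mol. The conductor-like model and SMD lie within 0.5 kcal/mol of each other in the barrier, for each solvent.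

Charges are IAO charges. The labelled atoms are the ring atoms S1, C2, N3, C7 and O8: C2-O8 and S1-C7 break, C2-N3 rises to a triple bond and C7-O8 rises to a double bond. Signs aside, the labelled atoms bear 0.19 e less charge at the transition state than at the reactant end of the path. Take 100 steps computed alike whose labelled atoms bear over 0.10 e less charge, signs aside, at the transition state: acetonitrile in the conductor-like model lowers the barrier in 31 of them, leaves it about the same in 35 and raises it in 34; this step is among the 31 with the lower barrier; in SMD acetonitrile lowers this step's barrier. B3LYP-D3(BJ)/def2-SVP puts this step's gas-phase barrier too low: on the same geometries ωB97M-V/def2-TZVP gives 41.2 kcal/mol.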